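In `C[C:5](C)=[CH:3][N+](=O)[O-].Fc1c(F)c(F)c([C:9](=[O:10])[O:6][OH:8])c(F)c1F>>C[C:5]1(C)[C@@H:3]([N+](=O)[O-])[O:8]1.Fc1c(F)c(F)c([C:9]([OH:10])=[O:6])c(F)c1F`, the bonds to be made are C5-O8, C3-O8 and H8-O10, and the bonds to be broken are O8-H8 and O8-O6. The step drawn here, read from left to right, is an epoxidation of an alkene by a peracid (the Prilezhaev reaction). The alkene on the left, `C[C:5](C)=[CH:3][N+](=O)[O-]`, is a nitroalkene: C5 carries two methyl groups and is joined by a double bond to C3, which carries one hydrogen and the nitro group. Its partner, `[O:10]=[C:9]([O:6][OH:8])c1c(F)c(F)c(F)c(F)c1F`, is the peracid: a pentafluorophenyl ring stands on C9, C9 bears the carbonyl oxygen O10 and the single-bonded O6, and O6 is joined to O8, the hydroxyl oxygen that carries H8. O8 passes from O6 to C5 and C3. C5-C3 drops to a single bond, and the product `C[C:5]1(C)[O:8][C@@H:3]1[N+](=O)[O-]` is an epoxide whose three-membered ring consists of C3, C5 and O8. In this ring C3 is a stereocentre, drawn with one defined configuration, whereas C5, with its two methyl groups, is none. H8 passes from O8 to O10. C9-O10 drops to a single bond, O6-C9 rises to a double bond, and the other product, `[O:6]=[C:9]([OH:10])c1c(F)c(F)c(F)c(F)c1F`, is pentafluorobenzoic acid, in which O10 is the hydroxyl oxygen and O6 the carbonyl oxygen. One set of geometries, optimised at B3LYP-D3(BJ)/def2-SVP, serves both levels; each reaction energy is taken between the separate, relaxed molecules of the two sides; electronic energies in the gas phase are used throughout. From M06-2X/def2-TZVP to ωB97M-V/def2-TZVP this step's reaction energy goes from -55.8 kcal/mol to -53.1 kcal/mol; the shift is +2.7 kcal/mol. Within the class, over 503 counted steps, the median shift is +3.1 kcal/mol, with eight of ten between +2.5 kcal/mol and +3.8 kcal/mol; among those counted, this step lies inside that span. With a further step of this class in hand, the reaction energy at ωB97M-V/def2-TZVP is estimated as the one at M06-2X/def2-TZVP plus 3.1 kcal/mol, give or take 0.7 kcal/mol, as far as that span reaches from the median; what the margin covers is the shift's spread among the counted steps, not the error of either level. For this step the rule yields -55.8 kcal/mol plus 3.1 kcal/mol, that is -52.7 kcal/mol; at ωB97M-V/def2-TZVP the calculation gives -53.1 kcal/mol; 0.4 kcal/mol apart, inside the margin.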